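The two starting structures, `C[C:5](C)=[N+:4]=[N-:1]` and `C/[CH:6]=[CH:3]/C1OCCO1`, can join in two ways. In `C[C:5](C)=[N+:4]=[N-:1]`, C5 carries two methyl groups and a double bond to N4, and N4 is bonded to N1, giving a chain of three atoms. In `C/[CH:6]=[CH:3]/C1OCCO1`, the double bond joins C6, which carries a methyl group, to C3, which carries a five-membered ring with two oxygen atoms. The chain ends, C5 and N1, can each bond to either alkene carbon, and the fork lies in that pairing. Path 1 is drawn as `C[C:5](C)=[N+:4]=[N-:1].C/[CH:6]=[CH:3]/C1OCCO1>>C[C:5]1(C)[N:4]=[N:1][C@@H:3](C2OCCO2)[C@@H:6]1C`: C5-C6 and N1-C3 form. Path 2 is drawn as `C[C:5](C)=[N+:4]=[N-:1].C/[CH:6]=[CH:3]/C1OCCO1>>C[C:5]1(C)[N:4]=[N:1][C@@H:6](C)[C@@H:3]1C1OCCO1`: C5-C3 and N1-C6 form. Each path makes two bonds, and on each path C5-N4 and C6-C3 drop to single bonds. The products are isomers, each with a new five-membered ring that holds a nitrogen-nitrogen double bond. In `C[C@H:6]1[C@H:3](C2OCCO2)[N:1]=[N:4][C:5]1(C)C`, C3 and its oxygen ring stand next to N1; in `C[C@@H:6]1[N:1]=[N:4][C:5](C)(C)[C@H:3]1C1OCCO1`, C3 is bonded to C5, and the methyl-bearing C6 stands next to N1. At each transition state the reacting atoms form a ring of five atoms.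

Progress of a bond is measured here in bond order; by bond order is meant the Wiberg bond order in the IAO basis, at B3LYP-D3(BJ)/def2-SVP. How far have the new bonds come at each transition state? How high is each barrier? How evenly do the two new bonds advance on each path?

Take path 1. C5-C6 has covered 34% of the way to its product bond order at the transition state of path 1, and N1-C3 has covered 28% of the way to its product bond order. Path 2 carries the other pairing of atoms. C5-C3 has covered 32% of the way to its product bond order at the transition state of path 2, and N1-C6 has covered 31% of the way to its product bond order. In the optimised structure, C5-C3 and N1-C6 are about equally far along at the transition state of path 2.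

Both paths start from the same two molecules, and the height of each barrier is the next question. Unless something else is named, an energy here is an electronic energy at ωB97M-V/def2-TZVP on geometries from B3LYP-D3(BJ)/def2-SVP in the gas phase and a barrier is counted from the separated molecules. In the calculation, the barrier in electronic energy above the separated molecules at ωB97M-V/def2-TZVP//B3LYP-D3(BJ)/def2-SVP in the gas phase on path 2, 11.9 kcal/mol, and that on path 1, 11.4 kcal/mol, are about the same. Set side by side, the barrier in electronic energy above the separated molecules at ωB97M-V/def2-TZVP//B3LYP-D3(BJ)/def2-SVP in the gas phase of path 1 and that of path 2 lie 0.5 kcal/mol apart, which counts as about the same. As for a verdict, path 1 and path 2 lie too close to name a winner.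

Where do the two transition states stand, and in what do they differ? On the position along each path, the transition state is early in both paths. For the new bonds, the mean share of their change in bond order that the two forming bonds have made at the transition state of path 2, 32%, and that at the transition state of path 1, 31%, are about the same. How evenly are the two new bonds made? The synchronicity at the transition state of path 1, 0.90, is smaller than that at the transition state of path 2, 0.99.

The two products remain to be compared. They hold the same atoms in different arrangements, and the reaction energy in electronic energy between the separate, relaxed molecules of the two sides at ωB97M-V/def2-TZVP//B3LYP-D3(BJ)/def2-SVP in the gas phase on path 2, -46.1 kcal/mol, is lower than that on path 1, -44.0 kcal/mol. For a second method, the barrier in electronic energy above the separated molecules at B3LYP-D3(BJ)/def2-SVP in the gas phase on path 2, 8.3 kcal/mol, and that on path 1, 7.8 kcal/mol, are about the same.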